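What the forecaster could see: the two drawn molecules, the product, the list of bonds that change, and the level and medium asked for. What it could not see: any length, bond order or energy from the calculation. Worth keeping that split in mind when I reread this.

The structures, as drawn. Partner A is `[O-:9][N+:2]#[C:4]C1CC1`, which bears N2, C4 and O9, and partner B is `N#C/[CH:7]=[CH:6]/Cl`, which bears C6 and C7. In partner A the cyclopropyl ring hangs on C4, and the chain runs from C4 through N2 to O9, with the formal plus on N2 and the formal minus on O9. In partner B the chlorine sits on C6 and the cyano group on C7. The product `N#C[C@H:7]1[O:9][N:2]=[C:4](C2CC2)[C@@H:6]1Cl` is a five-membered ring. To get there, C4-C6 forms and O9-C7 forms. The whole thing with labels is `C1CC1[C:4]#[N+:2][O-:9].N#C/[CH:7]=[CH:6]/Cl>>N#C[C@H:7]1[O:9][N:2]=[C:4](C2CC2)[C@@H:6]1Cl`.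

Now the forecast. The forecaster reasoned that the filled orbital of the dipole, which it mistakenly took to be weighted toward the carbon end (in a nitrile oxide the larger weight is on the oxygen), would interact mainly with the empty orbital of the alkene, weighted toward the carbon remote from the cyano group. From that it expected the carbon-carbon contact at the saddle point to be the shorter of the two forming contacts. For the barrier, the forecaster argued that both partners are small and that the cyano group should make the alkene reactive. It thought that the cyclopropyl group would help a bit, and that the chlorine would get in the way somewhat near the new carbon-carbon bond. It also assumed that the complex of the two partners would lie somewhat below the separated molecules, and that this would add to the climb. For the position, the forecaster reasoned that the ring closure should release a lot of energy, so the saddle point should come early, with both new bonds still long.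

On to the calculation, geometry to start with. The path has a single stage, and the reacting atoms form a ring of five atoms at the saddle point. The optimised saddle point has C4-C6 at 2.10 Å at the transition state. On this carbon-carbon distance, the forecast of 2.18 Å for C4-C6 was 0.08 Å too long, which counts as a hit. The other contact comes out as O9-C7 at 2.31 Å. The forecast of 2.42 Å for O9-C7 was 0.11 Å too long, which counts as a hit. For reference, the finished ring has C4-C6 at 1.51 Å at the product end of the path and O9-C7 at 1.44 Å.

How far along are the bonds? A note on terms: by bond order is meant the Wiberg bond order in the IAO basis, by charge the IAO charge, at B3LYP-D3(BJ)/def2-SVP. In those terms, C4-C6 stands at 36% of its change in bond order at the transition state, and O9-C7 stands at 23% of its change in bond order. Averaged, the two forming bonds have made 29% of their change in bond order on average. As for where the saddle point sits on the path, the blind forecast that the transition state would be early holds: this is an early transition state.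

Energies close these notes. Convention for my own later use: what follows is electronic energy at ωB97M-V/def2-TZVP on geometries from B3LYP-D3(BJ)/def2-SVP in the gas phase wherever nothing else is named, with each barrier counted from the complex of the two partners. The ring closure comes with a -38.9 kcal/mol reaction energy in electronic energy between the minima at the two ends of the path at ωB97M-V/def2-TZVP//B3LYP-D3(BJ)/def2-SVP in the gas phase. A split of the climb is also available: the 18.5 kcal/mol of electronic energy to distort partner A, the 6.9 kcal/mol of electronic energy to distort partner B and the electronic interaction energy of -17.2 kcal/mol between them add up to the barrier of 8.2 kcal/mol in electronic energy above the separated molecules at B3LYP-D3(BJ)/def2-SVP in the gas phase. The number to remember for this step is a barrier in electronic energy above the complex of the two partners at ωB97M-V/def2-TZVP//B3LYP-D3(BJ)/def2-SVP in the gas phase that comes to 18.2 kcal/mol. Regarding that height, the blind forecast of 12.0 kcal/mol for the barrier in electronic energy above the complex of the two partners at ωB97M-V/def2-TZVP//B3LYP-D3(BJ)/def2-SVP in the gas phase was 6.2 kcal/mol too low.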